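On a six-membered carbon ring, an azide group and a fluorine sit on neighbouring carbons in the drawing: `F[C:3]1=[CH:8]CCC[C@H:1]1[N:5]=[N+:9]=[N-:6]>>F[C:3]1=[CH:1]CCC[C@@H:8]1[N:6]=[N+:9]=[N-:5]`.

The step drawn here, read from left to right, is a [3,3]-sigmatropic shift of an allylic azide (Winstein rearrangement). The two sides of this step are mirror images of one molecule, which a drawing without stereo marks does not show: the step is degenerate.

C1 carries the azide through N5, along with one hydrogen. C3, next to it, carries the fluorine and no hydrogen, and its double bond runs to C8, which carries one hydrogen. Three methylene groups link C8 back to C1. The azide is a chain of three nitrogens, N5, N9 and N6, with a positive charge drawn on N9 and a negative charge on the end atom N6. C3 stands between the two carbons that exchange the nitrogen chain. N6-C8 forms, and N5-C1 breaks. C1-C3 rises to a double bond, and C3-C8 drops to a single bond. In the product C8 carries the azide through N6, C1 is an alkene carbon with one hydrogen, and the negative charge is drawn on N5, now the end atom.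

The barriers told here are electronic energies, all at B3LYP-D3(BJ)/def2-SVP; the geometries are those optimised in the gas phase, and a solvent model enters by single-point energies on them; barriers are heights above the reactant at its lowest located minimum. This step has a barrier of 25.7 kcal/mol in the gas phase and one of 24.6 kcal/mol in a conductor-like polarizable continuum model of toluene; the shift with the change of medium is -1.1 kcal/mol. With 140 steps of this class counted, the same change of medium shifts the barrier by -0.9 kcal/mol in the median, and by -1.4 kcal/mol to -0.4 kcal/mol in eight of ten; this step, itself not counted, lies within that span; this step carries the note above, and most steps with such a note were left out of such counts. As for a further step of this class, the estimate of the barrier in the conductor-like model of toluene is the value in the gas phase less 0.9 kcal/mol, in most cases within 0.5 kcal/mol, the span's greatest distance from the median; that margin is on the change of medium alone; with 0.5 kcal/mol of margin on 0.9 kcal/mol, eight cases of ten share the sign of the shift, while its size runs from -1.4 kcal/mol to -0.4 kcal/mol. With this step's own numbers the rule reads 25.7 kcal/mol less 0.9 kcal/mol, or 24.8 kcal/mol, while the conductor-like model of toluene gives 24.6 kcal/mol, and that leaves 0.2 kcal/mol, inside the margin; with nothing taken off the gap would be 1.1 kcal/mol.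

How often such an estimate holds was counted on some computed cases of the class; for further cases it may hold less often.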